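`C/[N+:7]([CH2-:4])=[CH:1]\[C:10](C)=O.C1COC([C:5]#[CH:6])O1`

Start with what hangs on the reacting atoms. In `C/[N+:7]([CH2-:4])=[CH:1]\[C:10](C)=O` the acetyl group sits on C1, a methyl group sits on N7, and C4 is a bare methylene end. As drawn, C4 carries the formal negative charge and N7 the positive one, and C1 is double-bonded to N7. The partner is a terminal alkyne: C6 bears a hydrogen and C5 bears the group that varies.

The whole change, drawn for the 1,3-dioxolan-2-yl member, is `C/[N+:7]([CH2-:4])=[CH:1]\[C:10](C)=O.C1COC([C:5]#[CH:6])O1>>C[N:7]1[CH2:4][C:5](C2OCCO2)=[CH:6][C@H:1]1[C:10](C)=O`. C1-C6 forms and C4-C5 forms in the same step, the triple bond C6-C5 becomes a double bond, and the double bond C1-N7 becomes a single bond. The product `CC(=O)[C@@H]1C=C(C2OCCO2)CN1C` is a five-membered ring with one nitrogen and one double bond. The acetyl group stays on the ring carbon next to nitrogen, and the varied group ends up on a carbon of the ring double bond.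

The ylide is the same throughout, and the group on C5 is the one thing that changes. That group sits directly on a carbon that takes a new bond. The five alkynes are the 1,3-dioxolan-2-yl member `[CH:6]#[C:5]C1OCCO1`, the 4-pyridyl member `[CH:6]#[C:5]c1ccncc1`, the oxazol-2-yl member `[CH:6]#[C:5]c1ncco1`, the cyanomethyl member `[CH:6]#[C:5]CC#N` and the 3-furyl member `[CH:6]#[C:5]c1ccoc1`. They fall into two groups as drawn. Three put a ring with drawn double bonds straight onto C5: 4-pyridyl is joined at the ring carbon opposite the nitrogen, oxazol-2-yl at the carbon between nitrogen and oxygen, and 3-furyl at a carbon one atom removed from the oxygen. The remaining two put a saturated carbon on C5. In the 1,3-dioxolan-2-yl member that carbon bears two ring oxygens, and in the cyanomethyl member it is a methylene carrying the cyano group.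

The forecaster reasoned that the ranking would come down to how each group changes the pi system of the alkyne. It reasoned that groups lowering the empty orbital of the alkyne and spreading charge should lower the barrier, and that saturated groups acting by induction alone would do little. The forecaster thought that the 4-pyridyl group would give the lowest barrier because a strongly electron-poor ring conjugated with the triple bond should do both jobs. The oxazol-2-yl group should come slightly behind it, since it was thought to be conjugated and electron-poor as well. The 3-furyl group should sit in the middle because the forecaster thought that it would be conjugated but electron-rich. The cyanomethyl group was expected to come next, because it would withdraw through one methylene and lack conjugation with the alkyne. The forecaster expected the highest barrier for the 1,3-dioxolan-2-yl group because it judged that a saturated acetal carbon would act much like an alkyl group.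

For the energies, here the level is ωB97M-V/def2-TZVP//B3LYP-D3(BJ)/def2-SVP in the gas phase, energies are told in electronic energy and a barrier is measured from the complex of the two partners, save where something else is named. Turning to the five barriers, the blind forecast that the barriers would rise in the order the 4-pyridyl member, the oxazol-2-yl member, the 3-furyl member, the cyanomethyl member and the 1,3-dioxolan-2-yl member does not hold: in rising order of the barrier in electronic energy above the complex of the two partners at ωB97M-V/def2-TZVP//B3LYP-D3(BJ)/def2-SVP in the gas phase: the oxazol-2-yl member, 6.3 kcal/mol; the 1,3-dioxolan-2-yl member, 7.9 kcal/mol, and the 4-pyridyl member, 8.2 kcal/mol, about the same; the cyanomethyl member, 9.9 kcal/mol, and the 3-furyl member, 10.7 kcal/mol, about the same. That leaves a range of 4.4 kcal/mol between the lowest and the highest value of the barrier in electronic energy above the complex of the two partners at ωB97M-V/def2-TZVP//B3LYP-D3(BJ)/def2-SVP in the gas phase in the series.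

How far have the new bonds come at the top of the climb? The bond orders are of Wiberg's kind, in the IAO basis and the charges are IAO charges, at B3LYP-D3(BJ)/def2-SVP. The transition state is early in all five members. In numbers, the two forming bonds have made 21% of their change in bond order on average at the transition state of the oxazol-2-yl member, while the two forming bonds have made 23% of their change in bond order on average at the transition state of the 1,3-dioxolan-2-yl member. Alongside these, the two forming bonds have made 24% of their change in bond order on average at the transition state of the 4-pyridyl member, and the two forming bonds have made 24% of their change in bond order on average at the transition state of the cyanomethyl member. The two forming bonds have made 25% of their change in bond order on average at the transition state of the 3-furyl member.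

Do the two new bonds share the work evenly? C4-C5 and C1-C6 are about equally far along at the transition state of the 1,3-dioxolan-2-yl member, and C4-C5 and C1-C6 are about equally far along at the transition state of the oxazol-2-yl member. At the transition state of the cyanomethyl member, C4-C5 and C1-C6 are about equally far along, and at the transition state of the 3-furyl member, C4-C5 and C1-C6 are about equally far along. On a single scale the calculation has a synchronicity of 0.97 at the transition state of the oxazol-2-yl member and a synchronicity of 0.98 at the transition state of the 3-furyl member. Beside them stand a synchronicity of 0.93 at the transition state of the cyanomethyl member, a synchronicity of 0.89 at the transition state of the 1,3-dioxolan-2-yl member and a synchronicity of 0.86 at the transition state of the 4-pyridyl member.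

Now the charges on the two alkyne carbons. At the end that bears hydrogen, in rising order of the charge on C6 at the transition state: the 1,3-dioxolan-2-yl member, -0.23 e, and the 3-furyl member, -0.23 e, and the cyanomethyl member, -0.23 e, and the 4-pyridyl member, -0.22 e, about the same; the oxazol-2-yl member, -0.19 e. The carbon with the varied group shows C5 with a charge of -0.11 e at the transition state of the 1,3-dioxolan-2-yl member, C5 with a charge of -0.10 e at the transition state of the oxazol-2-yl member and C5 with a charge of -0.08 e at the transition state of the cyanomethyl member. Then come C5 with a charge of -0.08 e at the transition state of the 3-furyl member and C5 with a charge of -0.08 e at the transition state of the 4-pyridyl member.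

Now the reaction energies. The ring closes with a reaction energy for the oxazol-2-yl member of -72.0 kcal/mol in electronic energy between the minima at the two ends of the path at ωB97M-V/def2-TZVP//B3LYP-D3(BJ)/def2-SVP in the gas phase. Next comes a reaction energy for the 1,3-dioxolan-2-yl member of -70.9 kcal/mol in electronic energy between the minima at the two ends of the path at ωB97M-V/def2-TZVP//B3LYP-D3(BJ)/def2-SVP in the gas phase. Beside it stands a reaction energy for the 4-pyridyl member of -68.5 kcal/mol in electronic energy between the minima at the two ends of the path at ωB97M-V/def2-TZVP//B3LYP-D3(BJ)/def2-SVP in the gas phase. The ring also closes with a reaction energy for the cyanomethyl member of -68.0 kcal/mol in electronic energy between the minima at the two ends of the path at ωB97M-V/def2-TZVP//B3LYP-D3(BJ)/def2-SVP in the gas phase. Then there is a reaction energy for the 3-furyl member of -67.2 kcal/mol in electronic energy between the minima at the two ends of the path at ωB97M-V/def2-TZVP//B3LYP-D3(BJ)/def2-SVP in the gas phase.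

Does the reaction energy go along with the barrier here?

Among the five members, in every pair that differs in both, the lower barrier in electronic energy above the complex of the two partners at ωB97M-V/def2-TZVP//B3LYP-D3(BJ)/def2-SVP in the gas phase goes with the lower reaction energy between the minima at the two ends of the path; in one further pair the barrier differs though the reaction energy does not.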